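Which bonds have to be made and broken in this step, `C=[C:4]([NH2:7])[NH:9][C:1]#N>>C=[C:4]=[NH:9].N#[C:1][NH2:7]`? The bonds that change in this step: a carbon-nitrogen bond forms, two carbon-nitrogen bonds break and a carbon-nitrogen single bond becomes a double bond; the members of its class, steps that start from one molecule, drawn from a public data set and recomputed here, share this pattern. For the class it counts which bonds change and which of them share an atom, nothing else in the molecule; no member has more than 10 non-hydrogen atoms.

Now put labels on those bonds and keep your eye on the drawing. N7-C1 forms, N9-C1 breaks, C4-N7 breaks, and N9-C4 rises to a double bond. What do you start from? One open-chain molecule. Its carbon C4 carries a methylene end through a double bond, and it carries two nitrogens as well: N7, an amino group, and N9, which bears one hydrogen. N9 in turn holds a cyano group by that group's carbon, C1, and C1 has a triple bond to the terminal nitrogen. Which atoms take part, then? You have four of them, and at the saddle point C1, N7, C4 and N9 form a ring of four atoms. And what comes out? Two molecules. In one, a ketenimine, the new double bond N9-C4 gives C4 two double bonds, one to the methylene end and one to N9, which bears its hydrogen. In the other, the new bond N7-C1 puts the amino group on the cyano carbon, and you have cyanamide.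

The two barriers told here count from the minimum at the reactant end of the path; in this class one molecule passes through the saddle point; all at B3LYP-D3(BJ)/def2-SVP in the gas phase, the geometries and harmonic frequencies too. Zero-point energy is what a molecule's vibrations keep at absolute zero; a barrier takes in its change from starting point to saddle point. The electronic barrier of this step, 70.4 kcal/mol, becomes 69.2 kcal/mol with zero-point energy: the correction amounts to -1.2 kcal/mol. Over 156 counted steps of the class: a median correction of -2.5 kcal/mol, -3.6 kcal/mol to -1.6 kcal/mol for four in five; this step's correction lies over that range. On a further step of the class take 2.5 kcal/mol off the electronic barrier and keep a margin of 1.1 kcal/mol: that held in at least four of five counted steps. Tried on this step: 70.4 kcal/mol with 2.5 kcal/mol taken off comes to 67.9 kcal/mol; the calculation gives 69.2 kcal/mol: 1.3 kcal/mol off, outside the margin.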